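`CC[C:9](C(=O)OC)=[N+:6]=[N-:5].C[C:7]#[CH:3]`

You are hunting for the bonds to make, C9-C7 and N5-C3, in this reaction as drawn: `CC[C:9](C(=O)OC)=[N+:6]=[N-:5].C[C:7]#[CH:3]>>CC[C@@:9]1(C(=O)OC)[N:6]=[N:5][CH:3]=[C:7]1C`. As drawn, from left to right, this step is a 1,3-dipolar cycloaddition of a diazo compound to an alkyne. What are the two molecules? The diazo compound is `CC[C:9](=[N+:6]=[N-:5])C(=O)OC`: its carbon C9 carries an ethyl group and a methyl ester group, and it is bonded to N6, which has the formal plus charge, while N6 is bonded to N5, which has the formal minus charge. The alkyne is `[CH:3]#[C:7]C`: C7 carries a methyl group, and C3, at the end of the triple bond, carries a hydrogen. And what has to break? You will find no bond drawn as lost outright. C9-N6 drops to a single bond, and C7-C3 is triple in the alkyne and double in the product. What do the new bonds close? They close a ring of five atoms in `CC[C@@:9]1(C(=O)OC)[N:6]=[N:5][CH:3]=[C:7]1C`, in the order C9, N6, N5, C3, C7, and this product has no formal charges. Where does that leave C9? It holds four different neighbours, the ethyl group, the ester group, N6 and C7, and the drawing gives it one configuration. One level serves throughout, B3LYP-D3(BJ)/def2-SVP, and the energies are electronic; the structures are the gas-phase ones throughout, and a solvent model is laid on them in single-point calculations; as its zero a barrier has the separated molecules. The barrier of this step is 16.9 kcal/mol in a conductor-like polarizable continuum model of acetonitrile, 16.5 kcal/mol in the SMD (solvation model based on density) continuum model of acetonitrile, a shift of -0.4 kcal/mol with the change of model. Across the 520 steps counted in this class, eight of ten shifts lie from -1.3 kcal/mol to -0.2 kcal/mol, around a median of -0.8 kcal/mol; this step, itself counted, lies within that span. As for a further step of this class, take 0.8 kcal/mol off its barrier in the conductor-like model of acetonitrile to estimate the one in the SMD model of acetonitrile, in most cases within 0.6 kcal/mol, the span's greatest distance from the median; what the margin covers is the shift's spread among the counted steps, not a model's error; the margin of this class is larger than half of its median shift (0.6 kcal/mol against 0.8 kcal/mol): in eight of ten counted steps the barrier shifts the same way, by -1.3 kcal/mol at one end and -0.2 kcal/mol at the other. With this step's own numbers the rule reads 16.9 kcal/mol less 0.8 kcal/mol, or 16.1 kcal/mol, while the SMD model of acetonitrile gives 16.5 kcal/mol, a distance of 0.4 kcal/mol, inside the margin; with nothing taken off the gap would be the same, 0.4 kcal/mol.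

How often such an estimate holds was counted on some computed cases of the class; for further cases it may hold less often.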